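Look at the reactant with me, `C[CH:3]([C:4](N)=O)[CH:2]=[C:1]=O`. You see a ketene unit: C2 is doubly bonded to C1, and C1 carries a doubly bonded oxygen. Next to it sits C3, a carbon bearing a methyl group, one hydrogen and the primary amide carbon C4. So C3 is bonded to C2 and to C4, and the amide carbon C4 holds its own oxygen and nitrogen.

Now the product, `C[CH:3]1[C:1](=O)[CH:2]1[C:4](N)=O`. What is new? A three-membered ring of C3, C1 and C2, with the ketone oxygen on C1. The amide group stands on C2 in the product, while the methyl group stays on C3.

Which bonds have to change, then? C3-C1 forms and closes the ring. C4-C2 forms as well, and C3-C4 breaks, so the amide group changes its neighbour from C3 to C2. The four reacting atoms make a ring of four at the saddle point.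

That leaves you with questions. How long are the three bonds at the saddle point? Which of them has come further? And how high is the barrier for moving a carbon group and closing a small ring in one step?

Take the geometry to begin with. The calculation gives lengths of 1.56 Å for C3-C1 and 1.81 Å for C4-C2 and 1.76 Å for C3-C4 at the transition state.

For how far each bond has come you need a measure: bond orders are Wiberg bond orders in the IAO basis and charges are IAO charges, at B3LYP-D3(BJ)/def2-SVP on the data set's geometries. On that measure the calculation gives a bond order of 0.78 for C3-C1 at the transition state and a bond order of 0.53 for C4-C2. What about the amide carbon, held between two carbons? For the bond to its old neighbour the calculation finds a bond order of 0.58 for C3-C4. In shares of the change, C3-C1 has made 79% of its change in bond order, and C4-C2 has made 55% of its change in bond order. For the breaking bond, C3-C4 has made 37% of its change in bond order. Comparing ring closure with the shift of the amide group, C3-C1 is further along than C4-C2 at the transition state. Where does that place the saddle point between the two sides? By the calculation, the three forming and breaking bonds have made 57% of their change in bond order on average at the transition state, and the saddle point is central.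

Now you may ask about energies, and a convention comes with them: the level is B3LYP-D3/TZVP in the gas phase and the energies are given in electronic energy, unless something else is named; a barrier is counted from the reactant as the data set optimised it on its own. The RGD1 data set reports no path followed from this saddle point at a DFT level; it assigned the saddle point to this reaction with a trained classifier; the energies, at B3LYP-D3/TZVP, are the set's own, and the bond orders and charges are ours, at B3LYP-D3(BJ)/def2-SVP on the set's geometries.

How high is the climb? The calculation gives a barrier of 89.8 kcal/mol in electronic energy at B3LYP-D3/TZVP in the gas phase (above the reactant as the data set optimised it on its own). How do the two sides compare? The calculation finds a 20.1 kcal/mol reaction energy in electronic energy at B3LYP-D3/TZVP in the gas phase (between the molecules of the two sides, each as the data set optimised it on its own). And the way back from the cyclopropanone? For that direction the calculation gives a reverse barrier in electronic energy at B3LYP-D3/TZVP in the gas phase (above the product as the data set optimised it on its own) that comes to 69.7 kcal/mol.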